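`CC(=O)OC[C:1]([C-:4](C(F)(F)F)[N+:2](C)=[CH2:7])=[O:5]`

Which bonds have to be made and broken among C7, O5, N2, C1 and C4? Read them off the reaction as drawn: `CC(=O)OC[C:1]([C-:4](C(F)(F)F)[N+:2](C)=[CH2:7])=[O:5]>>CC(=O)OC[C:1]1=[C:4](C(F)(F)F)[N:2](C)[CH2:7][O:5]1`. As drawn, from left to right, this step is a ring closure of an acyl azomethine ylide to a 4-oxazoline. On the left you have an open chain with no ring in it. C4 carries a formal negative charge and bears the trifluoromethyl group. C4 is also bonded to N2, which carries a formal positive charge and bears a methyl group. N2 is doubly bonded to C7, a methylene end with two hydrogens. The remaining bond from C4 goes to C1, the carbon of a carbonyl group whose oxygen is O5. The other substituent on C1 is a methylene carbon, and that carbon holds an acetate ester through its oxygen. What is new on the right? C7-O5 forms, and it is the one new bond of the step. Which bond breaks? As drawn, none does. What happens to the bonds already there? N2-C7 drops to a single bond. C1-O5 drops to a single bond as well, and C4-C1 rises to a double bond. Where are the formal charges now? The product carries none on C4 or N2. What do you count in the product? You count a ring of five atoms, with C7 standing between N2 and O5. One level serves throughout, B3LYP-D3(BJ)/def2-SVP, and the energies are electronic; the zero of every barrier is the reactant at its lowest located minimum; no structure was relaxed in a solvent model: each such model acts on the gas-phase geometries as they are. This step has a barrier of 3.6 kcal/mol in the gas phase and one of 5.2 kcal/mol in a conductor-like polarizable continuum model of acetonitrile, and the shift is +1.6 kcal/mol. In the class as counted, 43 steps, the shifts centre on a median of +1.2 kcal/mol, with eight of ten inside +0.4 kcal/mol to +2.0 kcal/mol; this step belongs to those counted and lies within that span. For a further step that belongs to this class, add 1.2 kcal/mol to the value in the gas phase, and the result estimates that step's barrier in the conductor-like model of acetonitrile, the margin being 0.8 kcal/mol (so far does the span reach from its median); that margin is on the change of medium alone; with 0.8 kcal/mol of margin on 1.2 kcal/mol, eight cases of ten share the sign of the shift, while its size runs from +0.4 kcal/mol to +2.0 kcal/mol. On the present step 3.6 kcal/mol plus 1.2 kcal/mol comes out at 4.8 kcal/mol, while the conductor-like model of acetonitrile gives 5.2 kcal/mol, a distance of 0.4 kcal/mol, inside the margin; had nothing been added, 1.6 kcal/mol would lie between the two.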